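How much energy does this aryl radical need to bond to its own allyl group? The step as drawn is `[CH:6](=[CH2:9])COc1ccc(O)c([c:4]1)CNc1ccc(cc1)C(O)=O>>c1c(ccc(c1)C(=O)O)NCc1[c:4]2c(ccc1O)OC[C@@H:6]2[CH2:9]`. In kind, the step is an attack of an aryl radical on an allyl group that closes a five-membered ring. In the reactant, the radical centre C4 is a ring carbon that lies between two substituted ring carbons: one bears the allyl ether oxygen, the other the methylene group linked to the aminobenzoic acid nitrogen. The hydroxy group stands one ring atom beyond that methylene-bearing carbon, and it is not bonded to C4. The allyl group holds a methylene carbon on the ether oxygen, then the inner alkene carbon C6, then the terminal alkene carbon C9.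

One bond forms, C6-C4, and the drawings show no bond that breaks. C9-C6 becomes a single bond, and C9 appears in the product as a methylene radical on C6. The product's new ring holds five atoms, one of them the ether oxygen.

Two questions concern the transition state: how far apart are C6 and C4, and how long is the alkene bond? The drawn double bond appears as C9-C6 at 1.32 Å at the path's reactant end. The computed saddle point shows C6-C4 measuring 2.31 Å in the transition structure, together with C9-C6 of length 1.35 Å in the transition structure. The two bonds in the product measure C6-C4 at 1.52 Å at the path's end and C9-C6 at 1.48 Å at the path's product end.

How high is the step, and where does it end? For the energies, barriers count from the path's first minimum, in gas-phase free energy (298 K, 1 atm, Grimme's treatment of low modes). Behind both geometries and energies stands OrbMol v2 (a neural network potential). The ring closure has a 2.7 kcal/mol barrier. The step comes out with a -31.8 kcal/mol reaction energy, between the two end minima. The path was followed from one starting conformer. The potential approximates ωB97M-V in def2-TZVPD.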